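In `CN(C)C(=O)[C:4]1=[CH:7][CH:2]=[CH:3][C@@:9]1(C)[CH:8]=O>>CN(C)C(=O)[C:4]1=[C:9](C)[C@H:3]([CH:8]=O)[CH:2]=[CH:7]1`, the bond C8-C9 breaks and the new bond C8-C3 forms. C8 is the carbon of the formyl group; it starts on C9, a ring carbon that also bears the methyl group, and ends on C3, which carries a hydrogen in the product. The dimethylamide group stays on C4. In the ring, C9-C4 rises to a double bond and C2-C7 rises to a double bond, while C7-C4 drops to a single bond and C3-C2 drops to a single bond. As drawn, from left to right, this step is a [1,5]-sigmatropic shift of an acyl group around a cyclopentadiene ring.

How high is the saddle point between these two structures? And which number earns the name of the barrier, once the kind of energy, the level and the medium are each varied? What follows is electronic energy at ωB97M-V/def2-TZVP on geometries from B3LYP-D3(BJ)/def2-SVP in the gas phase, with each barrier counted from the reactant at its lowest located minimum, wherever nothing else is named. The calculation places the saddle point at a 27.4 kcal/mol barrier above the reactant at its lowest located minimum, in electronic energy at ωB97M-V/def2-TZVP//B3LYP-D3(BJ)/def2-SVP in the gas phase.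

With zero-point energy included, the step has a 26.0 kcal/mol barrier above the reactant at its lowest located minimum, in electronic energy with zero-point energy at ωB97M-V/def2-TZVP//B3LYP-D3(BJ)/def2-SVP in the gas phase. The enthalpy of activation is the enthalpy of the saddle point minus that of the reactant, each being the electronic energy plus the zero-point, thermal and pressure-volume terms. This step has a 25.9 kcal/mol barrier above the reactant at its lowest located minimum, in enthalpy at ωB97M-V/def2-TZVP//B3LYP-D3(BJ)/def2-SVP in the gas phase. Free energy comes next, and the calculation shows a 26.3 kcal/mol barrier above the reactant at its lowest located minimum, in free energy (harmonic, 1 atm) at ωB97M-V/def2-TZVP//B3LYP-D3(BJ)/def2-SVP in the gas phase. The treatment of low modes brings a 26.2 kcal/mol barrier above the reactant at its lowest located minimum, in free energy (low modes after Grimme, 1 atm) at ωB97M-V/def2-TZVP//B3LYP-D3(BJ)/def2-SVP in the gas phase. Changing the standard state, the harmonic treatment has a 26.3 kcal/mol barrier above the reactant at its lowest located minimum, in free energy (harmonic, 1 M) at ωB97M-V/def2-TZVP//B3LYP-D3(BJ)/def2-SVP in the gas phase. The low-mode treatment then has a 26.2 kcal/mol barrier above the reactant at its lowest located minimum, in free energy (low modes after Grimme, 1 M) at ωB97M-V/def2-TZVP//B3LYP-D3(BJ)/def2-SVP in the gas phase.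

The same steps can be stated as shifts on the geometry's own level. There, the barrier, counted from the reactant at its lowest located minimum, falls by 1.4 kcal/mol when electronic energy with zero-point energy takes the place of electronic energy at B3LYP-D3(BJ)/def2-SVP in the gas phase. Next, the barrier, counted from the reactant at its lowest located minimum, falls by 1.5 kcal/mol when enthalpy takes the place of electronic energy at B3LYP-D3(BJ)/def2-SVP in the gas phase. For the harmonic case, the barrier, counted from the reactant at its lowest located minimum, falls by 1.1 kcal/mol when free energy (harmonic, 1 atm) takes the place of electronic energy at B3LYP-D3(BJ)/def2-SVP in the gas phase.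

What happens when the structures stay and only the method of the energy calculation changes? Level after level on the same structures (the saddle point and the minima on both sides, from B3LYP-D3(BJ)/def2-SVP), the barrier in electronic energy above the reactant at its lowest located minimum in the gas phase reads 26.1 kcal/mol at B3LYP-D3(BJ)/def2-SVP, 25.9 kcal/mol at M06-2X/def2-TZVP, 27.4 kcal/mol at ωB97X-D/def2-SVP, 26.7 kcal/mol at ωB97X-D/def2-TZVP and 27.4 kcal/mol at ωB97M-V/def2-TZVP. Taken one at a time, in electronic energy in the gas phase, the change from B3LYP-D3(BJ)/def2-SVP to M06-2X/def2-TZVP//B3LYP-D3(BJ)/def2-SVP moves the barrier, counted from the reactant at its lowest located minimum, by 0.2 kcal/mol: the two values count as about the same. In the next comparison, in electronic energy in the gas phase, the change from B3LYP-D3(BJ)/def2-SVP to ωB97X-D/def2-SVP//B3LYP-D3(BJ)/def2-SVP raises the barrier, counted from the reactant at its lowest located minimum, by 1.3 kcal/mol. The third comparison is that in electronic energy in the gas phase, the change from B3LYP-D3(BJ)/def2-SVP to ωB97X-D/def2-TZVP//B3LYP-D3(BJ)/def2-SVP moves the barrier, counted from the reactant at its lowest located minimum, by 0.6 kcal/mol: the two values count as about the same.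

Solvent comes at the end of these variations. For acetonitrile, at B3LYP-D3(BJ)/def2-SVP, in electronic energy, a conductor-like polarizable continuum model of acetonitrile in place of the gas phase moves the barrier, counted from the reactant at its lowest located minimum, by 0.4 kcal/mol: the two values count as about the same, and at B3LYP-D3(BJ)/def2-SVP, in electronic energy, the SMD (solvation model based on density) continuum model of acetonitrile in place of the gas phase moves the barrier, counted from the reactant at its lowest located minimum, by 0.5 kcal/mol: the two values count as about the same. For toluene, at B3LYP-D3(BJ)/def2-SVP, in electronic energy, a conductor-like polarizable continuum model of toluene in place of the gas phase moves the barrier, counted from the reactant at its lowest located minimum, by 0.2 kcal/mol: the two values count as about the same, and at B3LYP-D3(BJ)/def2-SVP, in electronic energy, the SMD (solvation model based on density) continuum model of toluene in place of the gas phase moves the barrier, counted from the reactant at its lowest located minimum, by 0.1 kcal/mol: the two values count as about the same.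

Where does the step lead? The path ends with a reaction energy that comes to 0.4 kcal/mol between the minima at the two ends of the path, in electronic energy at B3LYP-D3(BJ)/def2-SVP in the gas phase. It also carries a reaction energy that comes to -0.2 kcal/mol between the minima at the two ends of the path, in electronic energy at ωB97M-V/def2-TZVP//B3LYP-D3(BJ)/def2-SVP in the gas phase.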